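Look with me at what sits on and next to the reacting atoms in this step: `Clc1cccc([C:3](=[CH2:1])[N-:5][N+:6]#[C:4]c2ccccc2)c1>>Clc1cccc([C:3]2=[N:5][N:6]=[C:4](c3ccccc3)[CH2:1]2)c1`. As drawn, from left to right, this step is a 1,5-electrocyclisation of an N-vinyl nitrile imine. What do you see at the two carbons that end up joined? On the left of the arrow, C1 is a methylene end, with two hydrogens on it and a double bond to C3. C4 carries a plain phenyl ring and stands in a triple bond to N6. And next door to C1? There C3 bears a phenyl ring with a chlorine in the meta position, the only substituent on either aryl ring. Where are the charges? N5 carries the minus sign and N6 the plus sign, side by side, in an open chain that links C3 to C4 through the two nitrogens. The reactant is a single molecule, neutral overall, with a vinyl group on one nitrogen of the nitrile imine unit.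

Now the right side. The product is again a single neutral molecule, this time with no formal charges on any atom, and it holds a five-membered ring with two neighbouring nitrogens. Which bond is new? C4-C1 forms, between two atoms that are unjoined on the left. Which bonds are gone? No bonded pair of atoms comes apart; what goes is multiple bonding. C3-C1 drops to a single bond. N5-C3 rises to a double bond. C4-N6, a triple bond on the left, is a double bond on the right.

A single level serves throughout, B3LYP-D3(BJ)/def2-SVP in the gas phase, for geometries and harmonic frequencies too; both reaction energies are differences between the reactant and the product, each at its lowest located minimum, product side less reactant side; throughout this class one molecule becomes another. In electronic energy the reaction energy is -42.0 kcal/mol, with zero-point energy -40.4 kcal/mol: this step's correction comes to +1.6 kcal/mol. Every vibration keeps some energy even at absolute zero, its zero-point energy; the number of molecules stays the same, so no free motion is traded for vibration: the correction comes from vibrations that have grown stiffer or softer. Class aside, over 14,077 computed steps in which one molecule becomes another, none larger than 26 non-hydrogen atoms, the middle one of the corrections is 0.0 kcal/mol; four in five stay between -0.9 kcal/mol and +1.8 kcal/mol; so a step of no known class is estimated by its electronic reaction energy unchanged, with 1.8 kcal/mol as the margin. Counting this class alone, 133 steps give a median correction of +1.5 kcal/mol, four in five between +1.2 kcal/mol and +1.7 kcal/mol; this step's own correction lies inside that range. The class's rule gives a further step's reaction energy with zero-point energy as its electronic reaction energy plus 1.5 kcal/mol, give or take 0.3 kcal/mol, as far as that range reaches from the median; a margin here is on the correction alone, not on the reaction energy's own accuracy. This step by the coarser rule: -42.0 kcal/mol unchanged, against -40.4 kcal/mol from the calculation, a gap of 1.6 kcal/mol, inside that rule's margin of 1.8 kcal/mol. With the class known, -42.0 kcal/mol plus 1.5 kcal/mol comes to -40.5 kcal/mol, which leaves 0.1 kcal/mol to the computed -40.4 kcal/mol, inside the class's margin of 0.3 kcal/mol; of the two the class's rule lands nearer. B3LYP-D3(BJ)/def2-SVP puts this step's electronic reaction energy too high: on the same geometries ωB97M-V/def2-TZVP gives -52.4 kcal/mol.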